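Exam question: which bonds change in `Cl[C:1](=[CH2:9])[CH:6]=[O:2].C1CO[CH:8]=[CH:7]C1>>Cl[C:1]1=[CH:6][O:2][C@@H:8]2OCCC[C@@H:7]2[CH2:9]1`, and what margin belongs on the barrier of a further step of this class? The step drawn here, read from left to right, is a hetero-Diels-Alder reaction of a heterodiene with an alkene. Two bonds have to be made, C9-C7 and O2-C8, and no bond breaks. C9-C1 drops to a single bond, C6-O2 drops to a single bond, C7-C8 drops to a single bond, and C1-C6 rises to a double bond. The heterodiene `[CH2:9]=[C:1](Cl)[CH:6]=[O:2]` is the open chain C9, C1, C6, O2. C9 is a methylene end, doubly bonded to C1. C1 bears the chlorine and is singly bonded to C6, the aldehyde carbon, which bears one hydrogen and is doubly bonded to O2. The alkene `[CH:7]1=[CH:8]OCCC1` is a six-membered ring of one oxygen and five carbons. Its double bond joins C8, which bears the ring oxygen and one hydrogen, to C7, which bears a ring methylene and one hydrogen. The product `Cl[C:1]1=[CH:6][O:2][C@@H:8]2OCCC[C@@H:7]2[CH2:9]1` has a new six-membered ring of C1, C6, O2, C8, C7 and C9, fused to the oxygen ring along C7-C8. C8 now bears two oxygens, O2 and the ring oxygen, and the chlorine stands on C1 at the new double bond to C6. In this class two molecules meet at the saddle point; its barriers here are measured from the separated molecules, at B3LYP-D3(BJ)/def2-SVP, on that level's own geometries and harmonic frequencies, each gas ideal at 1 atm, 298.15 K. From electronic to Gibbs free energy a barrier adds three changes: zero-point energy, thermal enthalpy, and entropy times minus the temperature. +14.6 kcal/mol: that is the correction of this step, whose barrier is 14.4 kcal/mol in electronic energy and 29.0 kcal/mol in free energy. +13.3 kcal/mol is the entropy term by itself: where two molecules moved and turned freely, one unit does so at the saddle point, and the rest has become vibration. 153 of this class's steps give a median correction of +14.6 kcal/mol; their middle four fifths span +13.8 kcal/mol to +15.5 kcal/mol; the step told here lies inside that range. A margin of 0.9 kcal/mol around the electronic barrier plus 14.6 kcal/mol took in at least four in five of these steps: keep it for a further step. On this step the rule predicts 29.0 kcal/mol, the calculation finds 29.0 kcal/mol, 0.0 kcal/mol away, inside the margin.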